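In `C/[N:1]=[C:3](\C)[O:6][C:9](=O)C1CC1>>C[N:1]([C:3](C)=[O:6])[C:9](=O)C1CC1`, a methyl group sits on N1, a second methyl group sits on C3, and C9 carries a cyclopropyl group. The step drawn here, read from left to right, is a Mumm rearrangement. The left-hand molecule is an open chain in which N1 is joined to C3 by a double bond. Besides that double bond, C3 has its methyl group and a single bond to O6, and O6 links C3 to C9. C9 is a carbonyl carbon, bonded to its own doubly bonded oxygen, to the cyclopropyl group and to O6, and the chain thereby carries an acyl group on oxygen. N1 has two bonded partners on this side, its methyl group and C3. The right-hand molecule is an imide, in which N1 stands between two carbonyl carbons and carries its methyl group as the third substituent. C3 is now the carbonyl carbon of an acetyl group, with O6 as its oxygen, and C9 is the carbonyl carbon of a cyclopropanecarbonyl group. C9 passes from O6 to N1: N1-C9 forms and O6-C9 breaks. C3-O6 rises to a double bond, and C3-N1 drops to a single bond. One set of geometries, optimised at B3LYP-D3(BJ)/def2-SVP, serves both levels; all energies are electronic energies in the gas phase; reaction energies are differences between the reactant and the product, each at its lowest located minimum. At B3LYP/def2-SVP this step's reaction energy is -16.9 kcal/mol; at B3LYP-D3(BJ)/def2-SVP it is -18.6 kcal/mol: the reaction energy shifts by -1.7 kcal/mol. In this class, with 147 steps counted, shifts run from -3.3 kcal/mol to -1.1 kcal/mol in eight cases of ten, with a median of -2.5 kcal/mol; among those counted, this step lies inside that span. With a further step of this class in hand, take 2.5 kcal/mol off its reaction energy at B3LYP/def2-SVP to estimate the one at B3LYP-D3(BJ)/def2-SVP, usually to within 1.4 kcal/mol, as far as that span reaches from the median; such a margin covers the move from one level to the other and says nothing of the error left at the second. Applied to this step, the rule turns -16.9 kcal/mol into -19.4 kcal/mol (less 2.5 kcal/mol); the value computed at B3LYP-D3(BJ)/def2-SVP is -18.6 kcal/mol; the two values lie 0.8 kcal/mol apart, inside the margin.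

How often such an estimate holds was counted on some computed cases of the class; for further cases it may hold less often.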